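`CS/[CH:5]=[CH:6]/[CH:3]=[CH2:9].NC(=O)[CH:4]=[CH2:8]`

At the saddle point the reacting atoms C9, C3, C6, C5, C4 and C8 form a ring of six atoms. Four of them come from the diene `C=C/C=C/SC`, whose labelled form is `CS/[CH:5]=[CH:6]/[CH:3]=[CH2:9]`; the other two are the alkene carbons of the dienophile `C=CC(N)=O`, labelled `NC(=O)[CH:4]=[CH2:8]`. The methylthio group stands on C5, one end of the diene, and the amide group stands on C4 of the alkene. C9 and C8 are the two unsubstituted methylene ends.

The drawn structures fix what must happen. C9-C8 forms and C5-C4 forms, which closes the cyclohexene `CS[C@@H:5]1[CH:6]=[CH:3][CH2:9][CH2:8][C@@H:4]1C(N)=O`. C9-C3, C6-C5 and C8-C4 each drop to a single bond, and C3-C6 rises to a double bond. In the product the carbon that bears the methylthio group is bonded to the carbon that bears the amide group. The diene is s-cis at the transition state, and the approach is endo.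

The saddle point and the minima on both sides of it were optimised at B3LYP-D3(BJ)/def2-SVP in the gas phase. Every other level enters as a single point on those structures. Two questions are open. By how much does the barrier of this step differ when another level evaluates the same structures? And how high is it at each of them?

An energy needs its convention: what follows is electronic energy at B3LYP-D3(BJ)/def2-SVP in the gas phase wherever nothing else is named, with each barrier counted from the separated molecules.

The shifts come in the order of the levels' names, beginning with the level that differs from the geometry's own by one term in its name. Set against B3LYP-D3(BJ)/def2-SVP, B3LYP/def2-SVP//B3LYP-D3(BJ)/def2-SVP raises the barrier, counted from the separated molecules, by 12.4 kcal/mol, both in electronic energy in the gas phase. Next is the level with the other basis set. Set against B3LYP-D3(BJ)/def2-SVP, B3LYP-D3(BJ)/def2-TZVP//B3LYP-D3(BJ)/def2-SVP raises the barrier, counted from the separated molecules, by 4.8 kcal/mol, both in electronic energy in the gas phase. Two levels remain. Set against B3LYP-D3(BJ)/def2-SVP, ωB97X-D/def2-SVP//B3LYP-D3(BJ)/def2-SVP raises the barrier, counted from the separated molecules, by 4.5 kcal/mol, both in electronic energy in the gas phase. For the last of them, set against B3LYP-D3(BJ)/def2-SVP, ωB97M-V/def2-TZVP//B3LYP-D3(BJ)/def2-SVP raises the barrier, counted from the separated molecules, by 7.9 kcal/mol, both in electronic energy in the gas phase.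

Now the heights themselves. At the geometry's own level the optimised structures yield a 6.2 kcal/mol barrier in electronic energy above the separated molecules at B3LYP-D3(BJ)/def2-SVP in the gas phase. The single point that follows has an 18.6 kcal/mol barrier in electronic energy above the separated molecules at B3LYP/def2-SVP//B3LYP-D3(BJ)/def2-SVP in the gas phase. With the other basis set the calculation finds an 11.0 kcal/mol barrier in electronic energy above the separated molecules at B3LYP-D3(BJ)/def2-TZVP//B3LYP-D3(BJ)/def2-SVP in the gas phase. The fourth value is a 10.7 kcal/mol barrier in electronic energy above the separated molecules at ωB97X-D/def2-SVP//B3LYP-D3(BJ)/def2-SVP in the gas phase. The series closes with a 14.1 kcal/mol barrier in electronic energy above the separated molecules at ωB97M-V/def2-TZVP//B3LYP-D3(BJ)/def2-SVP in the gas phase.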